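The drawing `C=C[N:4]=[N+:2]=[N-:9].C=CC(=O)[CH:6]=[CH2:1]>>C=CC(=O)[C@H:6]1[N:4](C=C)[N:2]=[N:9][CH2:1]1` puts a vinyl group on N4, one end of the azide chain N4, N2, N9. N9 at the other end carries no substituent. C6 of the second molecule bears the carbonyl group, and that carbonyl carbon bears a further vinyl group. C1 is a bare methylene end. Two bonds form, N4-C6 and N9-C1, so a ring of five atoms closes in the product. C6-C1 drops to a single bond, and N4-N2 drops to a single bond. As drawn, from left to right, this step is a 1,3-dipolar cycloaddition of an azide to an alkene.

From the structures, one would expect the carbonyl group to withdraw electrons and to lower the climb against a plain alkene. The forecaster reasoned that the vinyl group on N4 would raise the occupied orbital of the azide and help its interaction with the other partner. The product should gain from two new sigma bonds replacing weaker pi bonds. It reasoned that closing the ring and giving up the dipole would cost part of that gain.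

The calculated transition state has the reacting atoms in a ring of five atoms and is s-trans: the oxygen of the carbonyl group on C6 lies on the side of its bond to C6 away from the double bond C6-C1. Energies enter here: here the level is ωB97M-V/def2-TZVP//B3LYP-D3(BJ)/def2-SVP in the gas phase, energies are told in electronic energy and a barrier is measured from the separated molecules, save where something else is named. The climb to the saddle point comes out as a barrier of 17.6 kcal/mol at ωB97M-V/def2-TZVP//B3LYP-D3(BJ)/def2-SVP in the gas phase, in electronic energy, above the separated molecules. The blind forecast of 18.0 kcal/mol for the barrier in electronic energy above the separated molecules at ωB97M-V/def2-TZVP//B3LYP-D3(BJ)/def2-SVP in the gas phase turned out 0.4 kcal/mol too high, which counts as a hit.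

That count starts from two molecules apart. The two partners also form a complex at the reactant end of the path, and this minimum is a starting point of its own. From there the calculation gives a barrier of 21.5 kcal/mol at ωB97M-V/def2-TZVP//B3LYP-D3(BJ)/def2-SVP in the gas phase, in electronic energy, above the complex of the two partners.

The same structures can then be taken through other levels of theory. Level after level on the same structures (the saddle point and the minima on both sides, from B3LYP-D3(BJ)/def2-SVP), the barrier in electronic energy above the separated molecules in the gas phase reads 11.4 kcal/mol at B3LYP-D3(BJ)/def2-SVP, 14.7 kcal/mol at B3LYP-D3(BJ)/def2-TZVP, 15.1 kcal/mol at M06-2X/6-31G(d), 16.8 kcal/mol at ωB97X-D/6-311+G(d,p) and 17.6 kcal/mol at ωB97M-V/def2-TZVP. Three single shifts stand beside that row. With B3LYP-D3(BJ)/def2-SVP as the reference, B3LYP-D3(BJ)/def2-TZVP//B3LYP-D3(BJ)/def2-SVP gives a barrier, counted from the separated molecules, that is 3.3 kcal/mol higher, in electronic energy in the gas phase. With B3LYP-D3(BJ)/def2-SVP as the reference, M06-2X/6-31G(d)//B3LYP-D3(BJ)/def2-SVP gives a barrier, counted from the separated molecules, that is 3.7 kcal/mol higher, in electronic energy in the gas phase. With B3LYP-D3(BJ)/def2-SVP as the reference, ωB97X-D/6-311+G(d,p)//B3LYP-D3(BJ)/def2-SVP gives a barrier, counted from the separated molecules, that is 5.4 kcal/mol higher, in electronic energy in the gas phase.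

Continuum solvent comes last. Going from the gas phase to a conductor-like polarizable continuum model of acetonitrile at B3LYP-D3(BJ)/def2-SVP, in electronic energy, raises the barrier, counted from the separated molecules, by 1.2 kcal/mol. Going from the gas phase to the SMD (solvation model based on density) continuum model of acetonitrile at B3LYP-D3(BJ)/def2-SVP, in electronic energy, moves the barrier, counted from the separated molecules, by 0.3 kcal/mol: the two values count as about the same. Going from the gas phase to a conductor-like polarizable continuum model of toluene at B3LYP-D3(BJ)/def2-SVP, in electronic energy, moves the barrier, counted from the separated molecules, by 0.7 kcal/mol: the two values count as about the same. Going from the gas phase to the SMD (solvation model based on density) continuum model of toluene at B3LYP-D3(BJ)/def2-SVP, in electronic energy, moves the barrier, counted from the separated molecules, by 0.6 kcal/mol: the two values count as about the same.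

What remains is where the step leads. The path closes with a -25.2 kcal/mol reaction energy at ωB97M-V/def2-TZVP//B3LYP-D3(BJ)/def2-SVP in the gas phase, in electronic energy, between the minima at the two ends of the path. The same path also shows a -20.5 kcal/mol reaction energy at B3LYP-D3(BJ)/def2-SVP in the gas phase, in electronic energy, between the minima at the two ends of the path. The step has a -32.4 kcal/mol reaction energy at ωB97M-V/def2-TZVP//B3LYP-D3(BJ)/def2-SVP in the gas phase, in electronic energy, between the separate, relaxed molecules of the two sides. The blind forecast of -30.0 kcal/mol for the reaction energy in electronic energy between the separate, relaxed molecules of the two sides at ωB97M-V/def2-TZVP//B3LYP-D3(BJ)/def2-SVP in the gas phase turned out 2.4 kcal/mol too high.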